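The two carbons of `O=[C:2]=[C:3](F)F` differ: C2 carries the doubly bonded oxygen, and C3 carries two fluorine atoms. The two carbons of the triple bond in `CC[C:5]#[C:1][Si](C)(C)C` differ too: C5 carries an ethyl group, and C1 carries a trimethylsilyl group. All four are reacting atoms in the step as drawn: `O=[C:2]=[C:3](F)F.CC[C:5]#[C:1][Si](C)(C)C>>CC[C:5]1=[C:1]([Si](C)(C)C)[C:2](=O)[C:3]1(F)F`.

The step drawn here, read from left to right, is a [2+2] cycloaddition of a ketene with an alkyne to a cyclobutenone.

Two new bonds are drawn, C3-C5 and C2-C1. C3-C2 drops to a single bond. C1-C5, drawn triple in the alkyne, is drawn double in the product. The product holds a four-membered ring.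

How high is the saddle point between the separated molecules and this ring? And how many numbers can be quoted for that one saddle point, each of them correct?

Unless something else is named, barriers are counted from the separated molecules and given in electronic energy, in the gas phase, at ωB97M-V/def2-TZVP//B3LYP-D3(BJ)/def2-SVP. The bare electronic energy places the saddle point at a 2.0 kcal/mol barrier at ωB97M-V/def2-TZVP//B3LYP-D3(BJ)/def2-SVP in the gas phase, in electronic energy, above the separated molecules.

Zero-point energy is the vibrational energy that a molecule keeps even in its lowest vibrational state. With this term in place, the same saddle point stands at a 2.6 kcal/mol barrier at ωB97M-V/def2-TZVP//B3LYP-D3(BJ)/def2-SVP in the gas phase, in electronic energy with zero-point energy, above the separated molecules.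

Enthalpy comes next, and the calculation places the saddle point at a 2.2 kcal/mol barrier at ωB97M-V/def2-TZVP//B3LYP-D3(BJ)/def2-SVP in the gas phase, in enthalpy, above the separated molecules. The barrier, counted from the separated molecules, moves by 0.2 kcal/mol when enthalpy takes the place of electronic energy at B3LYP-D3(BJ)/def2-SVP in the gas phase: the two values count as about the same.

What does the free energy make of the same structure? The saddle point now carries a 15.6 kcal/mol barrier at ωB97M-V/def2-TZVP//B3LYP-D3(BJ)/def2-SVP in the gas phase, in free energy (harmonic, 1 atm), above the separated molecules. The barrier, counted from the separated molecules, rises by 13.6 kcal/mol when free energy (harmonic, 1 atm) takes the place of electronic energy at B3LYP-D3(BJ)/def2-SVP in the gas phase.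

The treatment of the low modes is the next choice. It gives a 16.2 kcal/mol barrier at ωB97M-V/def2-TZVP//B3LYP-D3(BJ)/def2-SVP in the gas phase, in free energy (low modes after Grimme, 1 atm), above the separated molecules.

The standard state remains. The harmonic treatment now gives a 13.7 kcal/mol barrier at ωB97M-V/def2-TZVP//B3LYP-D3(BJ)/def2-SVP in the gas phase, in free energy (harmonic, 1 M), above the separated molecules. The treatment of the low modes gives a 14.3 kcal/mol barrier at ωB97M-V/def2-TZVP//B3LYP-D3(BJ)/def2-SVP in the gas phase, in free energy (low modes after Grimme, 1 M), above the separated molecules.

The path ends with a -61.1 kcal/mol reaction energy at B3LYP-D3(BJ)/def2-SVP in the gas phase, in electronic energy, between the minima at the two ends of the path. The calculation finds a -62.3 kcal/mol reaction energy at ωB97M-V/def2-TZVP//B3LYP-D3(BJ)/def2-SVP in the gas phase, in electronic energy, between the minima at the two ends of the path.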